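How high is the barrier for this step, and how much does that number depend on the level of theory?

Let us start with the bonds that have to change in `CO[C:6]1=[N:3][C@@H:1](c2ccoc2)[CH2:8]1>>CO[C:6](/[N:3]=[CH:1]/c1ccoc1)=[CH2:8]`. C8-C1 breaks. C8-C6 rises to a double bond, N3-C1 rises to a double bond, and C6-N3 drops to a single bond. Read the labels round the left-hand structure and you walk a ring of four atoms: C1, N3, C6, C8. C1 carries the furan ring and C6 carries the methoxy group. On the right-hand side that ring is gone: a chain runs from the methylene end C8 through C6 and N3 to C1, and each of the two groups stays on its carbon. As drawn, from left to right, this step is a four-electron ring opening of a 1-azetine.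

Now to your question, and here is what was done for this step. The saddle point and the minima on both sides were optimised at B3LYP-D3(BJ)/def2-SVP in the gas phase, and that is the geometry's own level. Each of the other levels is a single point on those geometries: the atoms stay where that optimisation left them, and only the energy is worked out anew. That leaves two questions open. How high is the barrier at each level? And how large is the shift of each single point against the geometry's own level?

For what comes next, energies are given in electronic energy at B3LYP-D3(BJ)/def2-SVP in the gas phase, unless something else is named, and a barrier is counted from the reactant at its lowest located minimum. On the path to the open chain the calculation finds a 28.7 kcal/mol barrier in electronic energy above the reactant at its lowest located minimum at B3LYP-D3(BJ)/def2-SVP in the gas phase. The single points run one functional after the other, and one basis set after the other within each. The first of them yields a 29.2 kcal/mol barrier in electronic energy above the reactant at its lowest located minimum at B3LYP-D3(BJ)/6-31G(d)//B3LYP-D3(BJ)/def2-SVP in the gas phase. The second brings a 35.4 kcal/mol barrier in electronic energy above the reactant at its lowest located minimum at ωB97X-D/def2-SVP//B3LYP-D3(BJ)/def2-SVP in the gas phase. The third brings a 34.4 kcal/mol barrier in electronic energy above the reactant at its lowest located minimum at ωB97X-D/def2-TZVP//B3LYP-D3(BJ)/def2-SVP in the gas phase.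

What about the two ends of the step, the reactant and the product? Here the calculation gives a reaction energy in electronic energy between the separate, relaxed molecules of the two sides at B3LYP-D3(BJ)/def2-SVP in the gas phase that comes to -6.1 kcal/mol. The first single point yields a reaction energy in electronic energy between the separate, relaxed molecules of the two sides at B3LYP-D3(BJ)/6-31G(d)//B3LYP-D3(BJ)/def2-SVP in the gas phase that comes to -4.6 kcal/mol. The second brings a reaction energy in electronic energy between the separate, relaxed molecules of the two sides at ωB97X-D/def2-SVP//B3LYP-D3(BJ)/def2-SVP in the gas phase that comes to 1.4 kcal/mol. The third brings a reaction energy in electronic energy between the separate, relaxed molecules of the two sides at ωB97X-D/def2-TZVP//B3LYP-D3(BJ)/def2-SVP in the gas phase that comes to 0.8 kcal/mol.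

Now back to the barrier and to your second question, taken in the same order. For the first single point, set against B3LYP-D3(BJ)/def2-SVP, B3LYP-D3(BJ)/6-31G(d)//B3LYP-D3(BJ)/def2-SVP moves the barrier, counted from the reactant at its lowest located minimum, by 0.5 kcal/mol, which counts as about the same, both in electronic energy in the gas phase. For the second, set against B3LYP-D3(BJ)/def2-SVP, ωB97X-D/def2-SVP//B3LYP-D3(BJ)/def2-SVP raises the barrier, counted from the reactant at its lowest located minimum, by 6.7 kcal/mol, both in electronic energy in the gas phase. And for the third, set against B3LYP-D3(BJ)/def2-SVP, ωB97X-D/def2-TZVP//B3LYP-D3(BJ)/def2-SVP raises the barrier, counted from the reactant at its lowest located minimum, by 5.7 kcal/mol, both in electronic energy in the gas phase.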